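Picture yourself in the forecaster's seat. What could it see? Only the drawn structures, the list of bonds that change, and the questions asked. It saw no computed length, no bond order, no energy. The reactants are `C=[CH:6]C` and `C[N:3](N)[C:1]#N`, and the products are `C[NH:3]N` and `C=[C:6](C)[C:1]#N`. Read the labels with me. In the alkene, C6 is the inner carbon of the double bond; it carries a methyl group and H6. In the other reactant, N3 carries a methyl group, an amino group and the cyano carbon C1. In the products, the former H6 sits on N3 and the cyano group sits on C6. Two bonds form, C1-C6 and N3-H6. Two bonds break, C6-H6 and N3-C1. The four reacting atoms make a ring of four atoms at the transition state.

How did the forecaster get from there to a barrier? The forecaster reasoned that a four-centre exchange with no catalyst, no charge and no strong polarisation would be electronically unfavourable. It reasoned that the lone pair on N3 could accept H6, and that the cyano carbon could take up bonding from C6 while N3 was still attached. The forecaster thought that these features would soften the cost somewhat. Against them, the forecaster argued that the vinylic bond to hydrogen should be strong and hardly acidic. It also expected the bond from N3 to the cyano carbon to be strengthened by conjugation of the nitrogen lone pair. From this balance the forecaster expected a very costly climb.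

And the geometry? The forecaster pictured H6 as substantially transferred but still shared, so that C6-H6 should be clearly stretched. It expected N3-C1 to be strongly stretched as well, since the cyano group would have to pivot between N3 and C6. The forecaster judged that the two sides should lie close in energy, with a conjugated nitrile gained and the cyanamide conjugation given up. With both breaking bonds pictured as about equally far gone, the forecaster concluded that the transition state would be central.

Now you turn to the calculation itself.

The RGD1 data set reports no path followed from this saddle point at a DFT level; it assigned the saddle point to this reaction with a trained classifier. The saddle point and the energies are the set's: electronic energies at B3LYP-D3/TZVP in the gas phase, each side as the set optimised it, each molecule on its own. Ours, at B3LYP-D3(BJ)/def2-SVP on the set's geometries, are the bond orders (Wiberg, IAO basis) and the IAO charges.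

Take the hydrogen's old bond to begin with. The optimised saddle point has C6-H6 at 1.40 Å at the transition state, with N3-H6 at 1.36 Å to its new partner. The forecast of 1.45 Å for C6-H6 came out 0.05 Å too long, which counts as a hit.

What about the cyano carbon? The same structure shows N3-C1 at 1.53 Å and C1-C6 at 1.76 Å. For the bond to nitrogen, the forecast of 1.75 Å for N3-C1 came out 0.22 Å too long.

How much bonding do these distances carry? Here the bond orders speak: the bond order of N3-C1 at the transition state, 0.83, is larger than that of C6-H6, 0.40. On the forming side, the bond order of C1-C6 at the transition state, 0.59, is larger than that of N3-H6, 0.41.

How far has each bond changed in this one picture? Among the breaking bonds, C6-H6 stands at 58% of its change in bond order at the transition state, and N3-C1 stands at 30% of its change in bond order. At the transition state, C6-H6 is further along than N3-C1. The two are thus less evenly advanced than in the forecaster's picture of them as about equally far gone. Among the forming bonds, C1-C6 stands at 54% of its change in bond order at the transition state, and N3-H6 stands at 45% of its change in bond order. Over the whole ring, on average the four forming and breaking bonds stand at 47% of their change in bond order. On where the saddle point sits between the two sides: the blind forecast that the transition state would be central holds: this is a central transition state.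

That leaves the energies. Comparing products with reactants, you find a reaction energy of -7.2 kcal/mol. At this level, that is more downhill than the forecaster's guess that the two sides would lie close in energy. For the way back, the data set has a reverse barrier above the separate products that comes to 81.7 kcal/mol. How high is the forward climb? The calculation gives a barrier above the separate reactants that comes to 74.4 kcal/mol. Set against that number, the blind forecast of 80.0 kcal/mol for the barrier came out 5.6 kcal/mol too high.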